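`CC[C:3]#[N+:7][CH2-:8].Cl[C:1]#[CH:4]`

Student: What happens to the atoms when these two molecules join into a ring?

Tutor: Two bonds have to be made, C3-C1 and C8-C4, and no bond breaks in the drawing. Here is the reaction as drawn: `CC[C:3]#[N+:7][CH2-:8].Cl[C:1]#[CH:4]>>CC[C:3]1=[N:7][CH2:8][CH:4]=[C:1]1Cl`.

Take the left side atom by atom. In `CC[C:3]#[N+:7][CH2-:8]`, C3 carries the ethyl group and is joined by a triple bond to N7, which bears the formal positive charge. N7 is joined in turn to C8, a methylene end with the formal negative charge. In `Cl[C:1]#[CH:4]`, C1 carries the chlorine atom, C4 carries a hydrogen atom, and a triple bond joins the two.

Now the right side. The molecule `CC[C:3]1=[N:7][CH2:8][CH:4]=[C:1]1Cl` carries no formal charge. C3 still carries the ethyl group, C1 still carries the chlorine atom, and C1-C4 and C3-N7 are each drawn as a double bond. C3 and C8 are the two ends of the three-atom chain C3, N7, C8, and each of them takes one carbon of the other molecule: C3 takes C1, and C8 takes C4. The product holds a five-membered ring.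

The step drawn here, read from left to right, is a 1,3-dipolar cycloaddition of a nitrile ylide to an alkyne.

Two matters are open, the height of the climb and the place of its top. To set the terms, here the level is B3LYP-D3(BJ)/def2-SVP in the gas phase, energies are told in electronic energy and a barrier is measured from the complex of the two partners, save where something else is named. For the bonds, charges are IAO charges and bond orders are Wiberg bond orders in the IAO basis.

Where does the transition state lie? The transition state lies at 24% of the stretch of the path in which the bonds change. Judged by how far the bond changes have come at the transition state, 17% on average (under 40% early, over 60% late), the transition state is early; the per cent of the stretch says where it lies on the way, which is another measure.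

Student: And how high is that top?

Tutor: In the calculation, the climb comes out as a 7.9 kcal/mol barrier at B3LYP-D3(BJ)/def2-SVP in the gas phase, in electronic energy, above the complex of the two partners. Beside it stands a 9.0 kcal/mol barrier at ωB97M-V/def2-TZVP//B3LYP-D3(BJ)/def2-SVP in the gas phase, in electronic energy, above the complex of the two partners. Along the path the bonds change in one stage.

Student: What do C3-C1 and C8-C4 look like on the far side of that top?

Tutor: 52% into the stretch of the path in which the bonds change, the electronic energy at B3LYP-D3(BJ)/def2-SVP in the gas phase stands at 5.8 kcal/mol below the complex of the two partners; C3-C1 is 2.04 Å long (bond order 0.59), C8-C4 is 2.39 Å long (0.51). Stay with C3-C1 and C8-C4 at the next point to read. 99% into that stretch the energy stands at -84.2 kcal/mol; C3-C1 is 1.56 Å long (bond order 1.01), C8-C4 is 1.67 Å long (0.96). At 99% of that stretch the path is not yet at its end: the energy there lies 13.1 kcal/mol above the minimum at the product end of the path. The calculation gives a -97.3 kcal/mol reaction energy at B3LYP-D3(BJ)/def2-SVP in the gas phase, in electronic energy, between the minima at the two ends of the path.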